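`C[C@:9]1(C2CCC2)[CH:2]=[CH:4][CH2:7][S:6]1(=O)=O`

Exam question: how far along its path does the saddle point of the step below lie, and how does that position stand among the steps of its class?

C9 carries a methyl group and a cyclobutyl group and is also bonded to C2 and S6, so it holds no hydrogen and is a stereocentre as drawn. S6, next to it, bears two oxygens by double bonds. C7, on the other side of S6, is a methylene carbon. C2 and C4 carry one hydrogen each and are joined by the double bond of the ring. The reaction as drawn is `C[C@:9]1(C2CCC2)[CH:2]=[CH:4][CH2:7][S:6]1(=O)=O>>C/[C:9](C1CCC1)=[CH:2]\[CH:4]=[CH2:7].O=[S:6]=O`. The step drawn here, read from left to right, is a cheletropic loss of sulfur dioxide from a 3-sulfolene to a diene.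

The reactant is a five-membered ring of four carbons and one sulfur. Its atoms run C9, C2, C4, C7, S6 and back to C9. Two bonds break, C9-S6 and C7-S6. These are the two bonds that hold S6 in the ring, so sulfur leaves with its two oxygens as sulfur dioxide. The four carbons stay joined as an open chain. C9-C2 rises to a double bond, C4-C7 rises to a double bond, and C2-C4 drops to a single bond. The diene thus runs from C9 through C2 and C4 to C7, with a double bond at each end of the chain and a single bond in the middle. The two carbons that lose sulfur end up differently substituted. C9 is the end of the diene that holds the methyl group and the cyclobutyl group, and C7 is a methylene end that keeps its two hydrogens. As drawn, the methyl group on C9 stands cis to C4 across the new double bond. The cyclobutyl group keeps its four-membered ring, and none of its bonds changes. How far have the breaking bonds C9-S6 and C7-S6 come at the saddle point of this step?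

A bond's progress is the share made of its change in Wiberg bond order from end to end of the path; the energies, electronic, in the gas phase, at B3LYP-D3(BJ)/def2-SVP, count from the minimum at the reactant end of the path. 19.9 kcal/mol up to the saddle point, -0.8 kcal/mol from end to end of the path. The saddle point in numbers: C9-S6 2.45 Å (bond order 0.27) and C7-S6 2.28 Å (bond order 0.37). 59%: so far, on the mean, the two breaking bonds have come at the saddle point; over 408 steps of the class, computed alike, the median is 54%, and the middle eight tenths run from 50% to 58%: this step lies at the upper edge of that span, within a point of its end. Cut in two at their median reaction energy, +1.1 kcal/mol, these steps stand so: the half with the lower reaction energies has its saddle points at a median of 54%, the other half at 55%: within a point of each other: in this class the two halves do not part; this step is of the half with the lower reaction energies. Over 87 classes computed alike the classes' saddle points lie at a median of 27% in the most downhill third of the classes, by their median reaction energies (-107.9 kcal/mol to -31.5 kcal/mol), of 39% in the middle third and of 51% in the third at the uphill end (-9.5 kcal/mol to +39.7 kcal/mol); this step's class, at +1.1 kcal/mol, stands in the last third; for related steps textbooks know this direction, the more downhill the earlier the saddle point, as the Hammond postulate. Within 4 points of the median of this step's class: there lie eight of ten or more of its steps, and so much a next step of the class has to allow for. With the geometries unchanged, a better level, ωB97M-V/def2-TZVP, gives this step a barrier of 33.4 kcal/mol and a reaction energy of +11.1 kcal/mol. In electronic energy the step is therefore uphill, not downhill. At ωB97M-V/def2-TZVP the median reaction energy for this step's class would be about +14 kcal/mol in place of +1.1 kcal/mol.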